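In `[BH3-:7][NH3+:3].C/[N:6]=[CH:2]/c1cc(F)cc(F)c1>>[BH2:7][NH2:3].C[NH:6][CH2:2]c1cc(F)cc(F)c1`, the bonds to be made are H3-N6 and H7-C2, and the bonds to be broken are H3-N3 and B7-H7. As drawn, from left to right, this step is a transfer of two hydrogens from an amine borane to an imine. The amine borane consists of two directly bonded atoms, B7 and N3, each carrying three hydrogens. As drawn, B7 bears a formal negative charge and N3 a formal positive charge. H3 is one of the three hydrogens on N3, and H7 is one of the three hydrogens on B7. The second reactant has a double bond between C2 and N6. N6 carries a methyl group, and C2 carries one hydrogen and an aryl ring. That ring has two fluorine atoms, each meta to the ring carbon joined to C2. The imine is drawn as the E isomer, with the methyl group and the aryl ring trans across the double bond. The methyl group, the aryl ring and both fluorine atoms stay as drawn on both sides of the reaction. H3 passes from one nitrogen atom, N3, to the other, N6. H7 passes from boron, B7, to carbon, C2. C2-N6 drops to a single bond. The new bonds make the imine a secondary amine, in which N6 now bears the former H3 and C2 is a methylene carbon bearing the former H7. In the second product, B7 and N3 each bear two hydrogens and no formal charge. Gas phase, electronic energies, barriers from the separated molecules; the geometries come from B3LYP-D3(BJ)/def2-SVP. The barrier of this step: 12.5 kcal/mol at M06-2X/def2-TZVP; 14.0 kcal/mol at ωB97M-V/def2-TZVP; the move, +1.5 kcal/mol. Of its class 52 steps are computed alike: for them that move has a median of +1.5 kcal/mol, and eight of ten lie between +0.8 kcal/mol and +2.1 kcal/mol: this step lies inside that span. A next step of this class computed alike: its barrier at M06-2X/def2-TZVP plus the class's median, give or take 0.7 kcal/mol, is what to expect at ωB97M-V/def2-TZVP: it held in eight of ten or more of these steps. On this step itself 12.5 kcal/mol with the median added gives 14.0 kcal/mol, 0.0 kcal/mol from the 14.0 kcal/mol at ωB97M-V/def2-TZVP: within that allowance; with nothing added the two barriers lie 1.5 kcal/mol apart; this step is itself among the 52 steps counted.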